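How high is the barrier for this reaction, `COC(=O)[C:3](C#N)=[N+:4]=[N-:6].C[C:2]#[C:5]C(F)(F)F>>COC(=O)[C@:3]1(C#N)[N:4]=[N:6][C:2](C)=[C:5]1C(F)(F)F`, and how far does that figure differ with the surroundings?

Take the bonds one at a time. Two bonds have to form, C3-C5 and N6-C2. No bond has to break completely, and every atom of the two reactants ends up in the single product. Two further bonds change their order as drawn: C3-N4 drops to a single bond, and C5-C2 drops to a double bond. N4-N6 is drawn as a double bond on both sides of the arrow.

Now read the reactants. C3 is the diazo carbon, and it carries an ester group and a cyano group. N4 is the inner nitrogen of the diazo unit, with the formal plus charge, and N6 is the outer nitrogen, with the formal minus charge. In the alkyne, C2 carries a methyl group and C5 carries a trifluoromethyl group. So the two ends of the three-atom chain C3, N4, N6 meet the two ends of the triple bond. The drawing fixes which end goes where: C3 ends up joined to the carbon with the trifluoromethyl group, and N6 to the carbon with the methyl group.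

The product holds a five-membered ring, running C3, N4, N6, C2, C5 and back to C3. No formal charges remain in it. C3 now has four single bonds, to the ester carbon, the cyano carbon, N4 and C5, and these four different groups make it a stereocentre.

The calculation treats all of this as one step, with a single saddle point. At that saddle point the reacting atoms form a ring of five atoms, and the ester carbonyl group is s-cis to the reacting C3-N4 double bond.

Energies are electronic, at B3LYP-D3(BJ)/def2-SVP; the barrier is counted from the complex of the two partners; each number in a solvent rests on single points at the gas-phase geometries and is set against the gas phase; 0.5 kcal/mol or less counts as about the same. For this step the calculation gives a barrier of 23.7 kcal/mol in the gas phase. With the conductor-like model, acetonitrile raises the barrier by 1.0 kcal/mol; toluene raises it by 0.6 kcal/mol. With SMD, acetonitrile raises the barrier by 0.8 kcal/mol; toluene raises it by 0.3 kcal/mol: the second counts as about the same as in the gas phase. The conductor-like model and SMD lie within 0.5 kcal/mol of each other in the barrier, for each solvent. By charge is meant the IAO charge. The labelled atoms are, as drawn, the diazo carbon C3, its two nitrogens N4 and N6, and the alkyne carbons C2 and C5: C3-C5 and N6-C2 form at them, C3-N4 drops to a single bond, C5-C2 drops to a double bond, and N4-N6 is drawn as a double bond on both sides. The labelled atoms bear 0.22 e less charge, whatever its sign, at the transition state than at the reactant end of the path. Of every 100 steps computed alike whose labelled atoms bear over 0.10 e less charge, signs aside, at the transition state, acetonitrile in the conductor-like model lowers the barrier in 31, leaves it about the same in 35 and raises it in 34: this step is one of the 34 with the higher barrier; in SMD acetonitrile raises this step's barrier.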